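`Cl[C:1][CH2:6]c1ccco1`

Chlorine sits on C1 and a furan ring on the neighbouring carbon C6, joined through the ring carbon next to the oxygen, in the step `Cl[C:1][CH2:6]c1ccco1>>Cl/[CH:1]=[CH:6]/c1ccco1`. The step drawn here, read from left to right, is a 1,2-shift of hydrogen in a singlet carbene. On the left stands `Cl[C:1][CH2:6]c1ccco1`, the carbene: C1 carries chlorine and C6 and has no hydrogen of its own, while C6 is a methylene carbon holding H6, another hydrogen and the furan ring. On the right stands `Cl/[CH:1]=[CH:6]/c1ccco1`, an alkene drawn with chlorine and the furan ring trans across the double bond. H6 passes from C6 to C1: the new bond is H6-C1, and H6-C6 is lost. C6-C1, a single bond on the left, rises to a double bond on the right. In the product C1 bears chlorine and the former H6, and C6 bears one hydrogen and the furan ring. All energies are electronic energies in the gas phase; both levels are run on one set of geometries, from B3LYP-D3(BJ)/def2-SVP; by reaction energy is meant the difference between the reactant and the product, each at its lowest located minimum. For this step the calculation gives a reaction energy of -66.7 kcal/mol at B3LYP-D3(BJ)/def2-SVP and of -65.0 kcal/mol at B3LYP-D3(BJ)/def2-TZVP; the shift is +1.7 kcal/mol. Over 117 counted steps of this class, shifts run from +0.7 kcal/mol to +2.2 kcal/mol in eight cases of ten, with a median of +1.5 kcal/mol; this step is among those counted and lies inside that span. With a further step of this class in hand, its reaction energy at B3LYP-D3(BJ)/def2-SVP plus 1.5 kcal/mol stands for the one at B3LYP-D3(BJ)/def2-TZVP, usually to within 0.8 kcal/mol (how far the span above reaches from its median); that margin is on the change of level alone. For this step the rule yields -66.7 kcal/mol plus 1.5 kcal/mol, that is -65.2 kcal/mol; the value computed at B3LYP-D3(BJ)/def2-TZVP is -65.0 kcal/mol, a gap of 0.2 kcal/mol, inside the margin.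

How often such an estimate holds was counted on some computed cases of the class; for further cases it may hold less often.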